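You have to begin with what the forecaster could see and what it could not. It could see the two structures, the bonds that change, the level and the medium, and it could see no number of the calculation. So put yourself in the same seat and look at the step as drawn: `C[N:9](C)[C@H:8](O)[N:4]=[C:5](N)N>>C[N:9](C)[C:5](N)(N)/[N:4]=[CH:8]\O`.

What do you read off the left side? N9 carries two methyl groups and is bonded to C8. C8 also bears a hydroxyl group and a hydrogen, and it is bonded to N4. N4 is double-bonded to C5, which carries two amino groups. And the right side? N9 is now bonded to C5, so C5 has three nitrogen substituents plus N4, and N4 is double-bonded to C8, which keeps its hydroxyl group and its hydrogen. You can read four changes off the drawing: N9-C5 forms, C8-N9 breaks, C5-N4 drops to a single bond and C8-N4 rises to a double bond.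

What did the forecaster make of this? The forecaster pictured N9 moving from C8 to C5 across N4, through a four-membered ring of C8, N4, C5 and N9. It expected that ring to be costly, with N9 bridging two carbons at a small angle. The forecaster reasoned that the reactant's double bond at C5 would be delocalised over three nitrogens and that the product would give this up. It expected C5 to be a poor acceptor for the incoming N9. The forecaster concluded that the step should be clearly endothermic and that the transition state should be late. It expected the forming N9-C5 bond to be somewhat shorter than the breaking C8-N9 bond at that point. It also expected the ring, the lost delocalisation and the poor acceptor to stack up in the barrier.

Now open the calculation, and take the geometry to begin with. For the forming bond, the optimised path has N9-C5 at 1.48 Å at the product end of the path, and on the way there N9-C5 at 1.70 Å at the transition state. The forecast of 1.95 Å for N9-C5 was 0.25 Å too long. The breaking bond starts from C8-N9 at 1.45 Å at the reactant end of the path and reaches C8-N9 at 1.89 Å at the transition state. The forecast of 2.05 Å for C8-N9 was 0.16 Å too long.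

You now want a second measure of the same bonds. By bond order is meant the Wiberg bond order in the IAO basis, by charge the IAO charge, at B3LYP-D3(BJ)/def2-SVP. The saddle point carries a bond order of 0.69 for N9-C5 at the transition state and a bond order of 0.50 for C8-N9. The two bonds to N4 show a bond order of 1.06 for C5-N4 and a bond order of 1.39 for C8-N4. How far has each bond come? N9-C5 stands at 73% of its change in bond order, and C8-N9 stands at 50% of its change in bond order. On average the two forming and breaking bonds stand at 62% of their change in bond order, with a synchronicity of 0.82 at the transition state. The blind forecast that the transition state would be late holds: the saddle point is late. As for the course of the path, the path has a single stage, and along the path N9-C5 changes before C8-N9.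

What happens to the charges on the way up? The migrating nitrogen shows N9 with a charge of -0.26 e at the reactant end of the path, and then N9 with a charge of -0.18 e at the transition state. The receiving carbon shows C5 with a charge of 0.37 e at the reactant end of the path, and then C5 with a charge of 0.42 e at the transition state. The carbon that gives up N9 shows C8 with a charge of 0.28 e at the reactant end of the path, and then C8 with a charge of 0.31 e at the transition state.

That leaves the energy. You need one convention for it: unless something else is named, an energy here is an electronic energy at ωB97M-V/def2-TZVP on geometries from B3LYP-D3(BJ)/def2-SVP in the gas phase, and a barrier is counted from the minimum at the reactant end of the path. In the calculation, the step carries a 17.0 kcal/mol reaction energy in electronic energy between the minima at the two ends of the path at ωB97M-V/def2-TZVP//B3LYP-D3(BJ)/def2-SVP in the gas phase. And how high is the pass? The computed saddle point brings a barrier in electronic energy above the minimum at the reactant end of the path at ωB97M-V/def2-TZVP//B3LYP-D3(BJ)/def2-SVP in the gas phase that comes to 58.3 kcal/mol. The blind forecast of 38.0 kcal/mol for the barrier in electronic energy above the minimum at the reactant end of the path at ωB97M-V/def2-TZVP//B3LYP-D3(BJ)/def2-SVP in the gas phase was 20.3 kcal/mol too low.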